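`C[n:3]1[n:4][cH:6][n:7][n:9]1>>C[N-:3][N+:4]#[CH:6].[N:7]#[N:9]`

`COc1ccc(-[n:3]2[n:4][cH:6][n:7][n:9]2)cc1>>COc1ccc([N-:3][N+:4]#[CH:6])cc1.[N:7]#[N:9]`

Taken from left to right as drawn, each of the two reactions is a loss of dinitrogen from a 2-substituted tetrazole to a nitrile imine.

The single change between the two structures is one group: methyl in the methyl member, 4-methoxyphenyl in the 4-methoxyphenyl member. The left-hand side of each reaction holds one molecule, a tetrazole, whose ring has five atoms: four nitrogens and one carbon. The right-hand side holds two molecules, a nitrile imine and dinitrogen, and the ring is gone. The same bonds change in both members. C6-N7 breaks and N3-N9 breaks. The atoms N3, N4 and C6 then form an open chain, with a formal negative charge on N3 and a formal positive charge on N4. On the right-hand side, C6-N4 is drawn as a triple bond, which the ring on the left-hand side does not have. N7 and N9 make up the dinitrogen, and N9-N7 is also drawn as a triple bond there. The changed group sits directly on N3 on both sides of each reaction, and N3 is an atom whose bond breaks. In the 4-methoxyphenyl member, a carbon of the benzene ring is the atom bonded to N3. The methoxy group stands on the opposite side of that benzene ring, further off.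

Reactants and products keep their gas-phase structures, and the solvent model is applied to these in a single-point calculation; both reaction energies are defined alike: the difference between the separate, relaxed molecules of the two sides, with the left-hand side subtracted; the four reaction energies are electronic energies, computed at B3LYP-D3(BJ)/def2-SVP; lower means further towards the negative; at 1.0 kcal/mol or less apart, two reaction energies are too close to call.

In the gas phase, 26.7 kcal/mol is computed as the reaction energy of the methyl member, 22.2 kcal/mol as that of the 4-methoxyphenyl member, so that the 4-methoxyphenyl member lies 4.5 kcal/mol lower.

For the reaction energy in a conductor-like polarizable continuum model of toluene the calculation returns 28.2 kcal/mol for the methyl member and 22.8 kcal/mol for the 4-methoxyphenyl member, so that the 4-methoxyphenyl member lies 5.4 kcal/mol lower.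

The difference, the 4-methoxyphenyl member's reaction energy less the methyl member's, is itself a reaction energy: that of a formal exchange, the 4-methoxyphenyl member's reaction run forwards and the methyl member's run backwards.

The shifts from the gas phase to the conductor-like model of toluene are +1.5 kcal/mol (the methyl member) and +0.6 kcal/mol (the 4-methoxyphenyl member); the difference between the two changes by 0.9 kcal/mol, from -4.5 kcal/mol to -5.4 kcal/mol.

For 46 counted pairs from 46 reactions of the class, signs aside, the median is 1.3 kcal/mol for a reaction energy's shift and 0.3 kcal/mol for a difference's change, and 0.8 kcal/mol bounds the change in eight pairs out of ten; for the 29 pairs that can be ranked in the gas phase, the ranking in the conductor-like model of toluene is the same in 25, reversed in none and too close to call in 4; this pair is one of the pairs counted for the class.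

If a further pair from the class is to be judged, the difference in the gas phase serves as the estimate in the conductor-like model of toluene, to within 0.8 kcal/mol eight times out of ten; the lower member stays the lower in 25 of 29 pairs that can be ranked; for a single reaction energy the median shift is 1.3 kcal/mol: at least twice a difference's 0.3 kcal/mol; whether the continuum model is right in itself, these counts do not say.

For this pair the rule is off by 0.9 kcal/mol, a miss outside the 0.8 kcal/mol that covers eight pairs in ten; in the gas phase as in the conductor-like model of toluene, the lower reaction energy belongs to the 4-methoxyphenyl member.

How often such an estimate holds was counted on some computed cases of the class; for further cases it may hold less often.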